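`CC[CH:9]=[N+:3]=[N-:8].CCS[CH:6]=[CH2:4]`

The ring in which the bonds change has five atoms, C9, N3, N8, C4 and C6, and the step as drawn shows where each of them comes from: `CC[CH:9]=[N+:3]=[N-:8].CCS[CH:6]=[CH2:4]>>CCS[C@H:6]1[C@@H:9](CC)[N:3]=[N:8][CH2:4]1`. The step drawn here, read from left to right, is a 1,3-dipolar cycloaddition of a diazo compound to an alkene.

C9 carries the ethyl group and is doubly bonded to N3, and N3 is joined to the terminal N8. N3 bears the formal positive charge and N8 the formal negative one. In the other partner, C6 bears the ethylthio group and C4 is the methylene end. Two bonds form, C9-C6 and N8-C4, and these close the ring. C9-N3 drops to a single bond, and C6-C4 drops to a single bond.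

One saddle point connects these structures, yet its barrier can be quoted as several numbers. How high is it? From which point on the energy scale is it counted, and how far does the figure move when that point changes? How far does it move when the geometries stay the same and the method for the energy changes? And where does the path end?

To begin with the convention, the level is ωB97M-V/def2-TZVP//B3LYP-D3(BJ)/def2-SVP in the gas phase, the energies are given in electronic energy and a barrier is counted from the separated molecules, unless something else is named. For the step as drawn, the calculation finds a barrier that comes to 16.5 kcal/mol in electronic energy above the separated molecules at ωB97M-V/def2-TZVP//B3LYP-D3(BJ)/def2-SVP in the gas phase.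

A second starting point lies on the path itself: the complex of the two partners, which is the minimum at the reactant end. The same saddle point then carries a barrier that comes to 20.4 kcal/mol in electronic energy above the complex of the two partners at ωB97M-V/def2-TZVP//B3LYP-D3(BJ)/def2-SVP in the gas phase. How far apart do these two zeros lie? Counted from the complex of the two partners the barrier in electronic energy at B3LYP-D3(BJ)/def2-SVP in the gas phase is 6.0 kcal/mol higher than counted from the separated molecules. One caution: in a basis of this size each partner borrows the other's basis functions once the two are close, which lowers the complex and the transition state by a few kcal/mol against the separated molecules (basis-set superposition).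

The next question concerns the method. The structures now stay as they are, and only the energy evaluated on them changes. With the saddle point and the minima on both sides kept as optimised at B3LYP-D3(BJ)/def2-SVP, the barrier in electronic energy above the separated molecules in the gas phase comes to 12.1 kcal/mol at B3LYP-D3(BJ)/def2-SVP, 18.0 kcal/mol at M06-2X/def2-TZVP, 14.1 kcal/mol at PBE0-D3(BJ)/def2-TZVP, 15.5 kcal/mol at ωB97X-D/def2-SVP and 16.5 kcal/mol at ωB97M-V/def2-TZVP.

How far does each of these values stand from the value at the level of the geometry itself? With B3LYP-D3(BJ)/def2-SVP as the reference, PBE0-D3(BJ)/def2-TZVP//B3LYP-D3(BJ)/def2-SVP gives a barrier, counted from the separated molecules, that is 2.0 kcal/mol higher, in electronic energy in the gas phase. In the same comparison, with B3LYP-D3(BJ)/def2-SVP as the reference, ωB97X-D/def2-SVP//B3LYP-D3(BJ)/def2-SVP gives a barrier, counted from the separated molecules, that is 3.4 kcal/mol higher, in electronic energy in the gas phase. The last of the three comparisons is this one: with B3LYP-D3(BJ)/def2-SVP as the reference, M06-2X/def2-TZVP//B3LYP-D3(BJ)/def2-SVP gives a barrier, counted from the separated molecules, that is 5.9 kcal/mol higher, in electronic energy in the gas phase.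

Where does the step lead? At the far end of the path stands the product ring, with the ethyl group on C9 and the ethylthio group on C6. The step ends with a -34.3 kcal/mol reaction energy in electronic energy between the minima at the two ends of the path at ωB97M-V/def2-TZVP//B3LYP-D3(BJ)/def2-SVP in the gas phase. The reference level gives a -27.4 kcal/mol reaction energy in electronic energy between the minima at the two ends of the path at B3LYP-D3(BJ)/def2-SVP in the gas phase.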